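Which bonds change in `Cl[B:7](Cl)[CH:8]1[CH:5]=[CH:6][CH:9]=[CH:3]1>>Cl[B:7](Cl)[CH:5]1[CH:8]=[CH:3][CH:9]=[CH:6]1`, and how far does the barrier of this step move between two kinds of calculation?

The bond B7-C5 forms and the bond B7-C8 breaks. The step drawn here, read from left to right, is a [1,5]-sigmatropic shift of a boryl group around a cyclopentadiene ring. The molecules on the two sides of this step are the same, though atoms have changed places: the step is degenerate. In the reactant the five-membered carbon ring runs C8, C5, C6, C9, C3. C8 is its one saturated carbon, and it bears a hydrogen and the boron atom B7, which carries two chlorine atoms. The ring's double bonds are C5-C6 and C9-C3. In the product C5 is the saturated ring carbon, bearing B7 and a hydrogen, and C8 bears a hydrogen and no boron. C8-C3 and C6-C9 each rise to a double bond, and C5-C6 and C9-C3 each drop to a single bond.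

Both barriers are electronic energies in the gas phase, counted from the reactant at its lowest located minimum, on geometries from B3LYP-D3(BJ)/def2-SVP. Between M06-2X/def2-TZVP and ωB97M-V/def2-TZVP this step's barrier moves by +1.5 kcal/mol: from 5.2 kcal/mol to 6.7 kcal/mol. In its class 92 steps are computed alike, median move +0.9 kcal/mol; eight of ten of those steps lie between +0.1 kcal/mol and +1.4 kcal/mol: this step lies over the upper end of that span. For a next step computed alike, put the ωB97M-V/def2-TZVP barrier at the M06-2X/def2-TZVP barrier plus the class's median, allowance 0.8 kcal/mol: eight of ten or more of the counted steps lay inside. Taken as it is, this step's barrier at M06-2X/def2-TZVP misses the one at ωB97M-V/def2-TZVP by 1.5 kcal/mol; with the median added it reads 6.1 kcal/mol and misses by 0.6 kcal/mol: within the allowance; that allowance is the span's longer side from the median: a step can lie beyond the end nearer the median and within the allowance. The 92 steps counted do not include this step.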